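A: Two bonds have to go in `O=[C:4]1[N:8](CCC(F)F)[C:7](=O)[N:6]1CCC(F)F>>O=[C:4]=[N:8]CCC(F)F.O=[C:7]=[N:6]CCC(F)F`: N8-C7 and C4-N6. No bond between new partners has to form. N8-C4 rises to a double bond, and N6-C7 rises to a double bond.

B: What is left once the ring is cut?

A: The reactant is a four-membered ring of alternating carbon and nitrogen atoms. Each carbon carries an oxygen, and each nitrogen carries a difluoropropyl chain. Cut across, the ring leaves two fragments, `O=C=NCCC(F)F` and `O=C=NCCC(F)F`, and as drawn they are the same molecule. As drawn, from left to right, this step is an uncatalysed cycloreversion of an isocyanate dimer (a 1,3-diazetidine-2,4-dione), computed in the gas phase.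

B: How high is the saddle point? And does the barrier remain one number when the kind of energy or the level changes?

A: Fix the convention first: energies are given in electronic energy at ωB97M-V/def2-TZVP//B3LYP-D3(BJ)/def2-SVP in the gas phase and a barrier is counted from the reactant at its lowest located minimum, unless something else is named. On that footing, the calculation has a 35.1 kcal/mol barrier at ωB97M-V/def2-TZVP//B3LYP-D3(BJ)/def2-SVP in the gas phase, in electronic energy, above the reactant at its lowest located minimum.

B: That is the bare electronic energy. Bring in the zero-point energy.

A: The climb comes out as a 33.2 kcal/mol barrier at ωB97M-V/def2-TZVP//B3LYP-D3(BJ)/def2-SVP in the gas phase, in electronic energy with zero-point energy, above the reactant at its lowest located minimum.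

B: Enthalpy next?

A: Here the step has a 33.4 kcal/mol barrier at ωB97M-V/def2-TZVP//B3LYP-D3(BJ)/def2-SVP in the gas phase, in enthalpy, above the reactant at its lowest located minimum.

B: And free energy?

A: The step carries a 33.1 kcal/mol barrier at ωB97M-V/def2-TZVP//B3LYP-D3(BJ)/def2-SVP in the gas phase, in free energy (harmonic, 1 atm), above the reactant at its lowest located minimum.

B: What about the soft vibrations?

A: In the treatment after Grimme, each vibration's entropy lies between that of a harmonic oscillator and that of a free rotor, the softer the vibration the closer to the rotor, while zero-point energy and enthalpy stay harmonic. That treatment gives a 33.1 kcal/mol barrier at ωB97M-V/def2-TZVP//B3LYP-D3(BJ)/def2-SVP in the gas phase, in free energy (low modes after Grimme, 1 atm), above the reactant at its lowest located minimum.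

B: Now the standard state.

A: The harmonic route gives a 33.1 kcal/mol barrier at ωB97M-V/def2-TZVP//B3LYP-D3(BJ)/def2-SVP in the gas phase, in free energy (harmonic, 1 M), above the reactant at its lowest located minimum. The route after Grimme gives a 33.1 kcal/mol barrier at ωB97M-V/def2-TZVP//B3LYP-D3(BJ)/def2-SVP in the gas phase, in free energy (low modes after Grimme, 1 M), above the reactant at its lowest located minimum.

B: All of that stayed on one level. What do other levels give on the same geometries?

A: Keeping the structures of the saddle point and of the minima on both sides as B3LYP-D3(BJ)/def2-SVP gave them, the barrier in electronic energy above the reactant at its lowest located minimum in the gas phase is 35.5 kcal/mol at B3LYP-D3(BJ)/def2-SVP, 37.2 kcal/mol at ωB97X-D/6-311+G(d,p), 37.3 kcal/mol at ωB97X-D/def2-TZVP and 35.1 kcal/mol at ωB97M-V/def2-TZVP.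

B: And measured against the level that produced the geometries?

A: Going from B3LYP-D3(BJ)/def2-SVP to ωB97X-D/6-311+G(d,p)//B3LYP-D3(BJ)/def2-SVP, in electronic energy in the gas phase, raises the barrier, counted from the reactant at its lowest located minimum, by 1.7 kcal/mol. Likewise, going from B3LYP-D3(BJ)/def2-SVP to ωB97X-D/def2-TZVP//B3LYP-D3(BJ)/def2-SVP, in electronic energy in the gas phase, raises the barrier, counted from the reactant at its lowest located minimum, by 1.8 kcal/mol.

B: Where does the step lead?

A: The path has a 5.9 kcal/mol reaction energy at B3LYP-D3(BJ)/def2-SVP in the gas phase, in electronic energy, between the minima at the two ends of the path. The same path has a 9.4 kcal/mol reaction energy at ωB97M-V/def2-TZVP//B3LYP-D3(BJ)/def2-SVP in the gas phase, in electronic energy, between the minima at the two ends of the path.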